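`C[N:2]=[N+:7]=[N-:4].CCOC(=O)C[C:9]#[CH:1]`

On the left of the drawing stand two small molecules. In the azide, a methyl group sits on N2; N7 is the central nitrogen, with a formal positive charge; and N4 is the terminal nitrogen, with a formal negative charge. In the alkyne, C9 carries a methylene group, and this methylene group is joined to the carbonyl carbon of an ethyl ester group. C1 is the other alkyne carbon and bears a hydrogen. The two alkyne carbons carry different groups, and the two ends of the azide do as well: N2 has its methyl group and N4 has none. The reaction as drawn is `C[N:2]=[N+:7]=[N-:4].CCOC(=O)C[C:9]#[CH:1]>>CCOC(=O)C[c:9]1[n:2](C)[n:7][n:4][cH:1]1`.

As drawn, from left to right, this step is a 1,3-dipolar cycloaddition of an azide to an alkyne.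

The product holds a five-membered ring of three nitrogens and two carbons. Two bonds form: N2-C9 and N4-C1. The ring runs from N2 through N7 and N4 to C1 and C9, and back to N2. The methyl group stays on N2, the side chain with the ester group stays on C9, and C1 keeps its hydrogen. N2-N7 and N7-N4 are each drawn as a double bond on the left and as a ring bond on the right; C9-C1 is drawn as a triple bond on the left and as a ring bond on the right.

From here on the calculation has to speak. Unless the sentence names something else, read every energy as electronic energy at B3LYP-D3(BJ)/def2-SVP in the gas phase and every barrier as measured from the complex of the two partners. Also, by bond order is meant the Wiberg bond order in the IAO basis.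

Where on the way from the azide and the alkyne to the ring does the transition state lie? The transition state lies at 30% of the stretch of the path in which the bonds change.

How high does the transition state stand above the complex of the two partners? The calculation finds a barrier of 18.9 kcal/mol at B3LYP-D3(BJ)/def2-SVP in the gas phase, in electronic energy, above the complex of the two partners. Beside it stands a barrier of 23.1 kcal/mol at ωB97M-V/def2-TZVP//B3LYP-D3(BJ)/def2-SVP in the gas phase, in electronic energy, above the complex of the two partners.

How far have the two forming bonds come at the transition state? At the transition state the two forming bonds stand, on average, at 23% of their change in bond order; under 40% counts as early and over 60% as late, so it is early; the per cent of the stretch measures something else, the place on the way.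

Along the path the bonds change in one stage. The next place to look is at N2-C9 and N4-C1. At 48% of the stretch of the path in which the bonds change, the electronic energy at B3LYP-D3(BJ)/def2-SVP in the gas phase is 12.5 kcal/mol above the complex of the two partners, with N2-C9 at 2.06 Å (bond order 0.50), N4-C1 at 1.87 Å (0.64).

N2-C9 and N4-C1 stay in view for the next point of the path. At 99% of that stretch the energy is -58.6 kcal/mol, with N2-C9 at 1.46 Å (bond order 1.17), N4-C1 at 1.38 Å (1.30). The path goes on beyond the point at 99% of that stretch: the energy there is still 11.2 kcal/mol above the minimum at the product end of the path. The step has a reaction energy of -69.8 kcal/mol at B3LYP-D3(BJ)/def2-SVP in the gas phase, in electronic energy, between the minima at the two ends of the path.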